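The alkene `CCC/[CH:4]=[CH:1]/C` carries a methyl group on C1 and a propyl group on C4, and each of these two carbons also holds one hydrogen. The two alkyl groups stand trans across the double bond between C1 and C4. The other reactant, `[N-:8]=[N+:5]=[O:2]`, is a chain of three atoms: oxygen O2 at one end, N5 in the middle with the formal positive charge, and N8 at the other end with the formal negative charge.

Which end goes to which carbon? The two ends, O2 and N8, both bond to the alkene on each path, and the fork lies in how they pair with C1 and C4. Path 2 is drawn as `[N-:8]=[N+:5]=[O:2].CCC/[CH:4]=[CH:1]/C>>CCC[C@@H:4]1[O:2][N:5]=[N:8][C@H:1]1C`. There O2-C4 forms and N8-C1 forms, and the product is `CCC[C@@H:4]1[O:2][N:5]=[N:8][C@H:1]1C`, with the ring oxygen on the carbon that holds the propyl group. Path 1 crosses the pairing: O2-C1 forms and N8-C4 forms, and the product is `CCC[C@@H:4]1[N:8]=[N:5][O:2][C@H:1]1C`, with the ring oxygen on the carbon that holds the methyl group. Each product has a ring of five atoms: C1, C4, O2, N5 and N8. On both paths C4-C1 drops to a single bond and O2-N5 drops to a single bond.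

How far apart should the two barriers lie? Judged from the structures alone, a methyl group and a propyl group should donate to the double bond to nearly the same extent. The forecaster reasoned that the frontier-orbital coefficients on C1 and C4 would then be nearly equal. The forecaster thought that the preference for one pairing would be very weak. A propyl chain could rotate away, and the forecaster judged that the difference between the two groups at one carbon would be small. The forecaster expected that the two barriers would be the same.

What follows is electronic energy at ωB97M-V/def2-TZVP on geometries from B3LYP-D3(BJ)/def2-SVP in the gas phase, with each barrier counted from the separated molecules, wherever nothing else is named. The blind forecast that the two barriers would come out about the same holds: the barrier in electronic energy above the separated molecules at ωB97M-V/def2-TZVP//B3LYP-D3(BJ)/def2-SVP in the gas phase on path 2, 28.2 kcal/mol, and that on path 1, 28.2 kcal/mol, are about the same.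

What do the two saddle points look like? On each path the reacting atoms form a ring of five atoms. The optimised structure on path 2 has O2-C4 at 2.11 Å and N8-C1 at 2.02 Å at the transition state of path 2. On path 1 the calculation finds O2-C1 at 2.11 Å and N8-C4 at 2.02 Å at the transition state of path 1.

Where does each saddle point stand on the way from reactants to product? The transition state is early in both paths. The bond orders are of Wiberg's kind, in the IAO basis, at B3LYP-D3(BJ)/def2-SVP. In these terms the two paths are about the same in the mean share of their change in bond order that the two forming bonds have made and the synchronicity, all at the transition state.

What about the two products, measured against the reactants? The reaction energy in electronic energy between the separate, relaxed molecules of the two sides at ωB97M-V/def2-TZVP//B3LYP-D3(BJ)/def2-SVP in the gas phase on path 2, -14.6 kcal/mol, and that on path 1, -14.3 kcal/mol, are about the same.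

What remains of the fork in the barriers themselves? The barrier in electronic energy above the separated molecules at ωB97M-V/def2-TZVP//B3LYP-D3(BJ)/def2-SVP in the gas phase of path 1 and that of path 2 lie 0.0 kcal/mol apart, which counts as about the same. Path 1 and path 2 lie too close to name a winner.

How does the pair look on the level of the geometries? There the barrier in electronic energy above the separated molecules at B3LYP-D3(BJ)/def2-SVP in the gas phase on path 2, 22.9 kcal/mol, and that on path 1, 22.7 kcal/mol, are about the same.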